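The question is how high the barrier of the step below stands, how long the two forming bonds are at its transition state and where on the path that transition state lies.

A forecaster saw the structures, the bonds that change, the level and the medium, and saw no number of the calculation. The reaction is `N#CC[N:3]=[N+:6]=[N-:9].CCOC(=O)C[C:7]#[CH:5]>>CCOC(=O)C[c:7]1[n:9][n:6][n:3](CC#N)[cH:5]1`. The step drawn here, read from left to right, is a 1,3-dipolar cycloaddition of an azide to an alkyne. Partner A is `N#CC[N:3]=[N+:6]=[N-:9]`, which bears N3, N6 and N9, and partner B is `[CH:5]#[C:7]CC(=O)OCC`, which bears C5 and C7. N3 carries the cyanomethyl group, N6 is the central nitrogen of the azide and N9 its terminal one. C5 is the terminal alkyne carbon with its hydrogen, and C7 carries the methylene of the ester side chain. The ester group and the cyano group take no part in the bonds that change. The product carries a five-membered ring with three nitrogen atoms and two carbon atoms.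

The forecaster judged both partners to be weakly activated at best. The forecaster argued that the cyanomethyl group would lower the frontier orbitals of the azide only a little and that the alkyne would behave almost like a plain terminal alkyne. The forecaster reasoned that the alkyne would have to bend and the azide would have to lose its linearity while the two new bonds formed, and it expected the barrier to carry that cost. The forecaster thought that the terminal carbon C5 was the more accessible site and that N3 was the more nucleophilic end of the azide after distortion. It reasoned that N3-C5 would therefore be the shorter forming bond at the transition state and that N9-C7 would be the longer one. The forecaster reasoned that the step would be strongly exothermic because a triazole ring would form. The forecaster concluded that the transition state would be early and that both forming bonds would still be long beside their final values.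

Now the calculation. For the energies of this answer, unless the sentence names something else, read every energy as enthalpy at ωB97M-V/def2-TZVP on geometries from B3LYP-D3(BJ)/def2-SVP in the gas phase and every barrier as measured from the separated molecules. Over the whole step the calculation gives a reaction energy of -73.0 kcal/mol at ωB97M-V/def2-TZVP//B3LYP-D3(BJ)/def2-SVP in the gas phase, in enthalpy, between the separate, relaxed molecules of the two sides. Deforming the two partners to their shapes at the saddle point has its price, and the electronic distortion energy of partner B at B3LYP-D3(BJ)/def2-SVP in the gas phase, 7.6 kcal/mol, is smaller than that of partner A, 18.0 kcal/mol. The 18.0 kcal/mol of electronic energy to distort partner A, the 7.6 kcal/mol of electronic energy to distort partner B and the electronic interaction energy of -12.3 kcal/mol between them add up to the barrier of 13.3 kcal/mol in electronic energy above the separated molecules at B3LYP-D3(BJ)/def2-SVP in the gas phase. For the height of the enthalpy barrier, with the saddle point and the minima on both sides kept as optimised at B3LYP-D3(BJ)/def2-SVP, the barrier in enthalpy above the separated molecules in the gas phase comes to 13.7 kcal/mol at B3LYP-D3(BJ)/def2-SVP, 22.3 kcal/mol at M06-2X/def2-TZVP, 16.5 kcal/mol at PBE0-D3(BJ)/def2-TZVP, 21.4 kcal/mol at ωB97X-D/def2-TZVP and 19.4 kcal/mol at ωB97M-V/def2-TZVP. The blind forecast of 24.0 kcal/mol for the barrier in enthalpy above the separated molecules at ωB97M-V/def2-TZVP//B3LYP-D3(BJ)/def2-SVP in the gas phase proved 4.6 kcal/mol too high.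

The saddle point itself has a single imaginary frequency of 383i cm-1, and the path runs in one stage. At the carbon bearing the hydrogen, the optimised structure has N3-C5 measuring 2.21 Å at the transition state. The forecast of 2.15 Å for N3-C5 proved 0.06 Å too short, which counts as a hit. At the other end of the azide, the same structure has N9-C7 measuring 2.19 Å. The forecast of 2.28 Å for N9-C7 proved 0.09 Å too long, which counts as a hit. For comparison, the path ends with N3-C5 measuring 1.36 Å at the product end of the path and N9-C7 measuring 1.37 Å.

The bond orders are of Wiberg's kind, in the IAO basis and the charges are IAO charges, at B3LYP-D3(BJ)/def2-SVP. The forming bonds show an N3-C5 bond order of 0.27 at the transition state and an N9-C7 bond order of 0.28. Among the bonds already present, the same structure has an N6-N9 bond order of 2.14 and a C5-C7 bond order of 2.55. The two forming bonds have made 21% of their change in bond order on average. The blind forecast that the transition state would be early holds: this is an early transition state.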